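`C#C[C@H]1[N:5](C)[CH2:8]1`

Bonds to sort out: N5-H8 forms and C8-H8 breaks, in `C#C[C@H]1[N:5](C)[CH2:8]1>>C#C[C@H]1[NH+:5](C)[CH-:8]1`. In this step, as in every member of its class, a hydrogen-nitrogen bond forms and a carbon-hydrogen bond breaks; the members are steps that start from one molecule, all from two public data sets and recomputed here. Of a structure only the changing bonds, and which of them have an atom in common, decide on membership; 9 non-hydrogen atoms is the largest member's size.

The reactant is an aziridine, neutral as drawn: a three-membered ring of N5, C8 and one remaining ring carbon. Start at N5, the ring nitrogen. It carries a methyl group and has two ring bonds, one to C8 and one to the remaining ring carbon. That gives three bonds, all to carbon, and no hydrogen on the nitrogen. C8 is the ring methylene: two hydrogens, one of them H8, plus its bonds to N5 and to the remaining ring carbon. That remaining carbon is a stereocentre, with one hydrogen and an ethynyl group on it. Worth noting for later: H8 starts on C8, and C8 is bonded directly to N5. The step is one hydrogen changing atoms, from a carbon to the neighbouring nitrogen. New in the product: N5 holds the former H8 next to its methyl group and bears a formal positive charge. C8 is left with one hydrogen and bears a formal negative charge. The two formal charges stand on directly bonded atoms.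

Both barriers are electronic energies in the gas phase, counted from the minimum at the reactant end of the path, on geometries from B3LYP-D3(BJ)/def2-SVP. The barrier of this step: 69.7 kcal/mol at B3LYP-D3(BJ)/def2-SVP; 68.5 kcal/mol at ωB97M-V/def2-TZVP; the move, -1.2 kcal/mol. Of its class 223 steps are computed alike: for them that move has a median of -0.8 kcal/mol, and eight of ten lie between -2.2 kcal/mol and +1.9 kcal/mol: this step lies inside that span. A median move of -0.8 kcal/mol is less than the scatter around it: the allowance counts for more than the median; the barrier at ωB97M-V/def2-TZVP of a next step computed alike is estimated by its barrier at B3LYP-D3(BJ)/def2-SVP with the class's median added, give or take 2.7 kcal/mol: it held in eight of ten or more of these steps. This step's own barriers, 69.7 kcal/mol at B3LYP-D3(BJ)/def2-SVP and 68.5 kcal/mol at ωB97M-V/def2-TZVP, differ by 1.2 kcal/mol; the sum with the median, 68.9 kcal/mol, is 0.4 kcal/mol off, within the allowance. This step is one of the 223 steps counted.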